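The bonds to be made and broken can be read from the atom labels in `CO[CH:7]=[C:3]=O.CC(Cl)=[C:4]=[O:8]>>CO[C@H:7]1[C:3](=O)[O:8]/[C:4]1=C(\C)Cl`. The step drawn here, read from left to right, is a [2+2] cycloaddition of two ketenes to a 4-alkylidene beta-lactone (the diketene type).

The left-hand molecule, `CO[CH:7]=[C:3]=O`, is a ketene. Its central carbon is C3, double-bonded to C7 on one side and to its own oxygen on the other, and C7 carries a methoxy group and one hydrogen. The right-hand molecule, `CC(Cl)=[C:4]=[O:8]`, is also a ketene. Its central carbon is C4, double-bonded to O8 on one side and on the other to a carbon that carries a methyl group and a chlorine. Of the four labelled atoms, C7 is the one with a hydrogen; C3, C4 and O8 carry none.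

Two bonds form. C7-C4 is a new carbon-carbon bond, joining the substituted end of the methoxy ketene to the central carbon of the chlorine-bearing ketene. C3-O8 is a new carbon-oxygen bond, joining the central carbon of the methoxy ketene to the oxygen of the chlorine-bearing ketene. No atom leaves, and each of the two molecules keeps all its groups. C7-C3 drops to a single bond, and C4-O8 drops to a single bond.

New in `CO[C@H:7]1[C:3](=O)[O:8]/[C:4]1=C(\C)Cl` is a four-membered ring of C7, C3, O8 and C4. C7 is now a ring carbon with the methoxy group and its hydrogen, and the drawing gives it one definite configuration. C3 is a ring carbonyl carbon, O8 is the ring oxygen between C3 and C4, and C4 bears an exocyclic double bond to the carbon with the methyl group and the chlorine.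

Both barriers count from the separated molecules, at B3LYP-D3(BJ)/def2-SVP, with geometries and harmonic frequencies of that level, as ideal gases at 298.15 K and 1 atm each; in this class two molecules meet at the saddle point. The Gibbs free energy of activation is the electronic barrier plus the changes in zero-point energy and thermal enthalpy, plus the entropy term, which is minus the temperature times the change in entropy. 7.2 kcal/mol in electronic energy, 21.3 kcal/mol in free energy: a correction of +14.1 kcal/mol. Two molecules become one unit at the saddle point, so free motion turns into vibration: the entropy term alone comes to +13.4 kcal/mol. In the 272 reactions counted for this class the median correction is +14.0 kcal/mol, four in five from +13.1 kcal/mol to +14.9 kcal/mol; here it lies inside that range. A margin of 0.9 kcal/mol around the electronic barrier plus 14.0 kcal/mol took in at least four in five of these reactions: keep it for a further reaction. For this reaction the sum is 21.2 kcal/mol, the computed barrier 21.3 kcal/mol: a gap of 0.1 kcal/mol, inside the margin.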